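`O=[C:3]=[C:6](Cl)Cl.Clc1ccccc1C[C:7]#[CH:8]`

Two bonds have to be made here, C6-C7 and C3-C8, and we write the step on the board with those labels in place: `O=[C:3]=[C:6](Cl)Cl.Clc1ccccc1C[C:7]#[CH:8]>>O=[C:3]1[C:6](Cl)(Cl)[C:7](Cc2ccccc2Cl)=[CH:8]1`. Nothing is lost outright. C6-C3 drops to a single bond, and C8-C7 is drawn triple on the left and double on the right. As drawn, from left to right, this step is a [2+2] cycloaddition of a ketene with an alkyne to a cyclobutenone.

Let us read the atoms off the drawing. C3 carries the oxygen, C6 carries both chlorines, C7 bears the methylene group with the chlorinated benzene ring, and C8 carries a hydrogen. So the dichloro carbon ends up joined to the substituted alkyne carbon, and the carbonyl carbon ends up joined to the hydrogen-bearing one. In the product, C3, C6, C7 and C8 make a four-membered ring.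

We have the saddle point and the minima on both sides as optimised at B3LYP-D3(BJ)/def2-SVP, and every other level here is a single point on those geometries. Two questions go on the board. How high does the saddle point stand above the two separated molecules? And what number does each level give for it?

Here the level is B3LYP-D3(BJ)/def2-SVP in the gas phase, energies are told in electronic energy and a barrier is measured from the separated molecules, save where something else is named. We begin the column with a barrier that comes to 7.2 kcal/mol above the separated molecules, in electronic energy at B3LYP-D3(BJ)/def2-SVP in the gas phase. The next line holds a barrier that comes to 17.8 kcal/mol above the separated molecules, in electronic energy at B3LYP/def2-SVP//B3LYP-D3(BJ)/def2-SVP in the gas phase. The third line holds a barrier that comes to 11.7 kcal/mol above the separated molecules, in electronic energy at M06-2X/6-31G(d)//B3LYP-D3(BJ)/def2-SVP in the gas phase.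

Now we look at the two ends of the arrow, and a second column starts. Its first line holds a reaction energy of -61.3 kcal/mol between the separate, relaxed molecules of the two sides, in electronic energy at B3LYP-D3(BJ)/def2-SVP in the gas phase. Beneath that we write a reaction energy of -51.8 kcal/mol between the separate, relaxed molecules of the two sides, in electronic energy at B3LYP/def2-SVP//B3LYP-D3(BJ)/def2-SVP in the gas phase. The last line carries a reaction energy of -61.1 kcal/mol between the separate, relaxed molecules of the two sides, in electronic energy at M06-2X/6-31G(d)//B3LYP-D3(BJ)/def2-SVP in the gas phase.

Back in the column of barriers, we set each single point beside the geometry's own level, in the same order as before. For the second line, from B3LYP-D3(BJ)/def2-SVP to B3LYP/def2-SVP//B3LYP-D3(BJ)/def2-SVP the barrier, counted from the separated molecules, rises by 10.6 kcal/mol; both barriers are in electronic energy in the gas phase. For the third line, from B3LYP-D3(BJ)/def2-SVP to M06-2X/6-31G(d)//B3LYP-D3(BJ)/def2-SVP the barrier, counted from the separated molecules, rises by 4.5 kcal/mol; both barriers are in electronic energy in the gas phase.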